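Methyl member: `C=CC[N+:3](=[CH2:2])[O-:1].C[C:6]#[CH:7]>>C=CC[N:3]1[CH2:2][CH:7]=[C:6](C)[O:1]1`. 2-pyridyl member: `C=CC[N+:3](=[CH2:2])[O-:1].c1ccc([C:6]#[CH:7])nc1>>C=CC[N:3]1[CH2:2][CH:7]=[C:6](c2ccccn2)[O:1]1`.

The pair shown is made of two reactions of a single class: each time, from left to right as drawn, a 1,3-dipolar cycloaddition of a nitrone to an alkyne.

The methyl member carries a methyl group on C6 of the alkyne, the 2-pyridyl member a 2-pyridyl group, and nothing else differs between the two drawings. On the left-hand side of each reaction stand two molecules. One is the nitrone: C2 is a methylene end double-bonded to N3, N3 carries the allyl group and a formal positive charge, and O1 is bonded to N3 with a formal negative charge. The other is the terminal alkyne, with a triple bond C6-C7 and a hydrogen on C7. On the right-hand side stands one molecule without formal charges, a five-membered ring running O1, N3, C2, C7, C6 and back to O1. The right-hand side has two new bonds, C2-C7 and O1-C6. C2-N3 drops to a single bond, and C7-C6, triple on the left-hand side, is a double bond in the ring. The changed group sits on C6, an atom whose bonds change, on both sides: on an alkyne carbon on the left-hand side, and on the ring carbon bonded to O1 on the right-hand side. In the 2-pyridyl member, a ring carbon next to the pyridine nitrogen joins the group to C6.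

Structures are not part of the comparison: reactants and products are those of B3LYP-D3(BJ)/def2-SVP, and so are the harmonic frequencies; only the kind of energy changes; level and medium stay B3LYP-D3(BJ)/def2-SVP and the gas phase; a difference of 1.0 kcal/mol or less is too close to call; above that, the lower reaction energy is the more negative or less positive one; one definition serves both members: right-hand side less left-hand side, taken between the separate, relaxed molecules of the two sides; free energy is meant at 298.15 K, with each molecule as an ideal gas at 1 atm; two molecules end as one in both reactions: translation and rotation are given up for vibration, a loss of entropy that the free energy counts and the electronic energy does not.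

The methyl member has a reaction energy of -51.6 kcal/mol in electronic energy, the 2-pyridyl member one of -55.5 kcal/mol; the difference comes to 3.9 kcal/mol, and the lower value belongs to the 2-pyridyl member.

In free energy, -35.2 kcal/mol is computed as the reaction energy of the methyl member, -38.0 kcal/mol as that of the 2-pyridyl member: a difference of 2.8 kcal/mol, and the 2-pyridyl member lies lower.

The difference, the 2-pyridyl member's reaction energy less the methyl member's, is what a formal exchange would cost or give: the 2-pyridyl member's reaction forwards together with the methyl member's backwards.

The step from electronic energy to free energy changes the reaction energy of the methyl member by +16.4 kcal/mol and that of the 2-pyridyl member by +17.5 kcal/mol: the difference goes from -3.9 kcal/mol to -2.8 kcal/mol, a change of 1.1 kcal/mol.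

The count for this class covers 480 pairs built from 459 reactions: by size, reaction energies shift by 16.8 kcal/mol in the median and differences change by 0.5 kcal/mol; eight in ten differences change by no more than 1.1 kcal/mol; a lower member can be named in electronic energy in 313 pairs: in free energy the same member is lower in 283, the other in none, and the call is too close in 30; this pair was itself counted for the class.

For one more pair from the class, carry the difference in electronic energy over unchanged; eight times out of ten the difference in free energy lies within 1.1 kcal/mol of that; the lower member stays the lower in 283 of 313 pairs that can be ranked; one reaction energy alone shifts by 16.8 kcal/mol in the median, at least double the 0.5 kcal/mol of a difference; the accuracy of the harmonic treatment is not what these counts test.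

For this pair the rule is off by 1.1 kcal/mol, a miss within the 1.1 kcal/mol that covers eight pairs in ten; the 2-pyridyl member stays the lower member, in electronic energy and in free energy.

How often such an estimate holds was counted on some computed cases of the class; for further cases it may hold less often.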